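Look at the two partners on the board: `N#CC[C:4]#[N+:7][S-:2].C[N:9]=[CH2:5]>>C[N:9]1[S:2][N:7]=[C:4](CC#N)[CH2:5]1`. On the left, C4 carries a methylene group that bears a cyano group, C4 is joined to N7, and N7 is joined to S2. N7 has the formal positive charge and S2 the formal negative one. On the right, N9 carries a methyl group, and C5 is a methylene end, doubly bonded to N9. C4-C5 forms and S2-N9 forms. C5-N9 drops to a single bond, and C4-N7, drawn triple on the left, is drawn double on the right. The drawn product carries a five-membered ring. The step drawn here, read from left to right, is a 1,3-dipolar cycloaddition of a nitrile sulfide to an imine. This way round is one of two ways in which these two partners could add; calculation alone does not settle which way such partners take in an experiment.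

Between these two ends lies a saddle point, and our question is plain: how high is it? What number do we write as we step from the bare electronic energy to a free energy? How far does that number move when we change the method on the same geometries, and how far when we change the medium?

Before any number, we fix one convention: the setting, unless another is named: electronic energy, ωB97M-V/def2-TZVP//B3LYP-D3(BJ)/def2-SVP, the gas phase, with a barrier measured from the separated molecules. For the saddle point of this step, the calculation finds a 13.1 kcal/mol barrier in electronic energy above the separated molecules at ωB97M-V/def2-TZVP//B3LYP-D3(BJ)/def2-SVP in the gas phase. Our next entry on the board is a 14.1 kcal/mol barrier in electronic energy with zero-point energy above the separated molecules at ωB97M-V/def2-TZVP//B3LYP-D3(BJ)/def2-SVP in the gas phase. Beneath it we write a 13.5 kcal/mol barrier in enthalpy above the separated molecules at ωB97M-V/def2-TZVP//B3LYP-D3(BJ)/def2-SVP in the gas phase.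

The free energy of activation is the difference in free energy between the saddle point and the starting molecules, the quantity on which a rate constant depends. For this step we write down a 26.0 kcal/mol barrier in free energy (harmonic, 1 atm) above the separated molecules at ωB97M-V/def2-TZVP//B3LYP-D3(BJ)/def2-SVP in the gas phase. Turning to the low modes, we arrive at a 26.6 kcal/mol barrier in free energy (low modes after Grimme, 1 atm) above the separated molecules at ωB97M-V/def2-TZVP//B3LYP-D3(BJ)/def2-SVP in the gas phase. Then we switch the standard state, and there stands a 24.1 kcal/mol barrier in free energy (harmonic, 1 M) above the separated molecules at ωB97M-V/def2-TZVP//B3LYP-D3(BJ)/def2-SVP in the gas phase. Its partner on the board is a 24.7 kcal/mol barrier in free energy (low modes after Grimme, 1 M) above the separated molecules at ωB97M-V/def2-TZVP//B3LYP-D3(BJ)/def2-SVP in the gas phase.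

Now we keep the structures as they are and change the method. Side by side, the barrier in electronic energy above the separated molecules in the gas phase, always with the saddle point and the minima on both sides as optimised at B3LYP-D3(BJ)/def2-SVP, comes to 7.6 kcal/mol at B3LYP-D3(BJ)/def2-SVP, 15.0 kcal/mol at B3LYP/6-31G(d), 7.8 kcal/mol at B3LYP-D3(BJ)/6-31G(d), 7.0 kcal/mol at PBE0-D3(BJ)/def2-SVP and 13.1 kcal/mol at ωB97M-V/def2-TZVP. We take the methods one at a time. With B3LYP-D3(BJ)/def2-SVP as the reference, B3LYP/6-31G(d)//B3LYP-D3(BJ)/def2-SVP gives a barrier, counted from the separated molecules, that is 7.4 kcal/mol higher, in electronic energy in the gas phase. With B3LYP-D3(BJ)/def2-SVP as the reference, B3LYP-D3(BJ)/6-31G(d)//B3LYP-D3(BJ)/def2-SVP moves the barrier, counted from the separated molecules, by no more than 0.2 kcal/mol, in electronic energy in the gas phase: the two values count as about the same. With B3LYP-D3(BJ)/def2-SVP as the reference, PBE0-D3(BJ)/def2-SVP//B3LYP-D3(BJ)/def2-SVP moves the barrier, counted from the separated molecules, by no more than 0.6 kcal/mol, in electronic energy in the gas phase: the two values count as about the same.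

Last comes the medium around the saddle point and the separated molecules. At B3LYP-D3(BJ)/def2-SVP, in electronic energy, a conductor-like polarizable continuum model of acetonitrile in place of the gas phase raises the barrier, counted from the separated molecules, by 3.0 kcal/mol. At B3LYP-D3(BJ)/def2-SVP, in electronic energy, the SMD (solvation model based on density) continuum model of acetonitrile in place of the gas phase raises the barrier, counted from the separated molecules, by 3.0 kcal/mol. At B3LYP-D3(BJ)/def2-SVP, in electronic energy, a conductor-like polarizable continuum model of toluene in place of the gas phase raises the barrier, counted from the separated molecules, by 1.5 kcal/mol. At B3LYP-D3(BJ)/def2-SVP, in electronic energy, the SMD (solvation model based on density) continuum model of toluene in place of the gas phase raises the barrier, counted from the separated molecules, by 2.0 kcal/mol.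

Where does the step lead, with the ring closed? The calculation arrives at a reaction energy that comes to -38.0 kcal/mol in electronic energy between the minima at the two ends of the path at ωB97M-V/def2-TZVP//B3LYP-D3(BJ)/def2-SVP in the gas phase. A second method reports a reaction energy that comes to -25.8 kcal/mol in electronic energy between the minima at the two ends of the path at B3LYP-D3(BJ)/def2-SVP in the gas phase.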